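The step is drawn as `CC[C:1](=[O:5])[C@@:6]([O-:4])([O:7]C)[CH:9]1CC1>>CC[C@:1]([O-:5])([C:6](=[O:4])[O:7]C)[CH:9]1CC1`. On the left, C6 carries the negatively charged oxygen O4, the methoxy oxygen O7 and the cyclopropyl ring through C9. Its neighbour C1 carries the carbonyl oxygen O5 and an ethyl group.

The step drawn here, read from left to right, is a 1,2-shift of a carbon group in the alkoxide adduct of an aliphatic 1,2-diketone, the migration step of the benzilic ester rearrangement.

The two structures fix the bonds. C6-C9 breaks and C9-C1 forms, so the cyclopropyl ring ends up on C1. C1-O5 drops to a single bond, O4-C6 rises to a double bond, and the negative charge stands on O5 on the right. How high is the saddle point of this shift? Does that figure stay put from one kind of energy to the next? And from what point is it counted?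

Height comes before the other two questions. Unless the sentence names something else, read every energy as electronic energy at ωB97M-V/def2-TZVP on geometries from B3LYP-D3(BJ)/ma-def2-SVP (with p functions on hydrogen) in a conductor-like polarizable continuum model of water and every barrier as measured from the reactant at its lowest located minimum; the geometries were optimised in that medium too. For this saddle point the calculation gives a 23.7 kcal/mol barrier at ωB97M-V/def2-TZVP//B3LYP-D3(BJ)/ma-def2-SVP (with p functions on hydrogen) in a conductor-like polarizable continuum model of water, in electronic energy, above the reactant at its lowest located minimum.

What does zero-point energy do? The saddle point then stands at a 22.9 kcal/mol barrier at ωB97M-V/def2-TZVP//B3LYP-D3(BJ)/ma-def2-SVP (with p functions on hydrogen) in a conductor-like polarizable continuum model of water, in electronic energy with zero-point energy, above the reactant at its lowest located minimum.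

Enthalpy is the next kind of energy, and with it the calculation arrives at a 22.7 kcal/mol barrier at ωB97M-V/def2-TZVP//B3LYP-D3(BJ)/ma-def2-SVP (with p functions on hydrogen) in a conductor-like polarizable continuum model of water, in enthalpy, above the reactant at its lowest located minimum.

Free energy comes after that, with a 23.7 kcal/mol barrier at ωB97M-V/def2-TZVP//B3LYP-D3(BJ)/ma-def2-SVP (with p functions on hydrogen) in a conductor-like polarizable continuum model of water, in free energy (harmonic, 1 atm), above the reactant at its lowest located minimum. Put as a shift, going from electronic energy to free energy (harmonic, 1 atm) at B3LYP-D3(BJ)/ma-def2-SVP (with p functions on hydrogen) in a conductor-like polarizable continuum model of water moves the barrier, counted from the reactant at its lowest located minimum, by 0.0 kcal/mol: the two values count as about the same.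

What about the soft vibrations? The treatment of low modes after Grimme gives each vibration an entropy between that of a harmonic oscillator and that of a free rotor, closer to the rotor the softer the vibration, and it keeps zero-point energy and enthalpy harmonic. This treatment yields a 23.3 kcal/mol barrier at ωB97M-V/def2-TZVP//B3LYP-D3(BJ)/ma-def2-SVP (with p functions on hydrogen) in a conductor-like polarizable continuum model of water, in free energy (low modes after Grimme, 1 atm), above the reactant at its lowest located minimum.

Does the standard state touch the figure? The harmonic treatment gives a 23.7 kcal/mol barrier at ωB97M-V/def2-TZVP//B3LYP-D3(BJ)/ma-def2-SVP (with p functions on hydrogen) in a conductor-like polarizable continuum model of water, in free energy (harmonic, 1 M), above the reactant at its lowest located minimum. The treatment after Grimme gives a 23.3 kcal/mol barrier at ωB97M-V/def2-TZVP//B3LYP-D3(BJ)/ma-def2-SVP (with p functions on hydrogen) in a conductor-like polarizable continuum model of water, in free energy (low modes after Grimme, 1 M), above the reactant at its lowest located minimum.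

That leaves the starting point of the count. All the figures so far begin at one zero, the lowest minimum of the reactant. The path of this step has a starting point of its own, and the calculation has a 20.4 kcal/mol barrier at ωB97M-V/def2-TZVP//B3LYP-D3(BJ)/ma-def2-SVP (with p functions on hydrogen) in a conductor-like polarizable continuum model of water, in electronic energy, above the minimum at the reactant end of the path.

Where does the step lead? The step shows a -7.5 kcal/mol reaction energy at B3LYP-D3(BJ)/ma-def2-SVP (with p functions on hydrogen) in a conductor-like polarizable continuum model of water, in electronic energy, between the minima at the two ends of the path. The calculation also finds a -9.3 kcal/mol reaction energy at ωB97M-V/def2-TZVP//B3LYP-D3(BJ)/ma-def2-SVP (with p functions on hydrogen) in a conductor-like polarizable continuum model of water, in electronic energy, between the minima at the two ends of the path.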